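`CC[C:6]#[N+:9][N-:5]/[CH:7]=[CH:3]/C`

The one position that varies in this series is the group on C6, and nine groups are tried there: ethyl, 4-fluorophenyl, 4-nitrophenyl, 4-methoxyphenyl, isopropyl, cyclopropyl, trifluoromethyl, methoxymethyl and propyl. Everything else in the reactant stays as drawn, and the ethyl member can stand for the reaction as a whole: `CC[C:6]#[N+:9][N-:5]/[CH:7]=[CH:3]/C>>CC[C:6]1=[N:9][N:5]=[CH:7][C@H:3]1C`. Reading along the reactant, C6 is triply bonded to N9, which carries a formal positive charge. N9 is joined to N5, which carries a formal negative charge. N5 is joined to C7, and C7 is doubly bonded to C3, which bears a methyl group.

As drawn, C6-C3 forms, and no bond breaks. N5-C7 rises to a double bond, C6-N9 drops to a double bond and C7-C3 drops to a single bond. The drawn product `CCC1=NN=C[C@H]1C` holds a five-membered ring of three carbon atoms and two adjacent nitrogen atoms.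

The varied group sits directly on C6, one of the two atoms that take up the new bond, and it stays there in the product. In every member, the atom that joins the group to C6 is a carbon. Three groups attach a substituted phenyl ring, with fluorine, a nitro group or a methoxy group at the ring position opposite the attachment: `C/[CH:3]=[CH:7]/[N-:5][N+:9]#[C:6]c1ccc(F)cc1`, `C/[CH:3]=[CH:7]/[N-:5][N+:9]#[C:6]c1ccc([N+](=O)[O-])cc1` and `C/[CH:3]=[CH:7]/[N-:5][N+:9]#[C:6]c1ccc(OC)cc1`. Three groups are open chains of carbon and hydrogen, namely ethyl, propyl and isopropyl, and the isopropyl group is branched at the carbon attached to C6. The cyclopropyl group is a three-membered ring of carbon atoms. The remaining two groups carry atoms other than carbon and hydrogen: the trifluoromethyl group has three fluorine atoms on the carbon attached to C6, as in `C/C=C/[N-][N+]#CC(F)(F)F`, and the methoxymethyl group has an oxygen atom on that carbon, as in `C/C=C/[N-][N+]#CCOC`.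

Two questions stand open. How high is the barrier to this ring closure in each member, and which other quantity changes from member to member along with that barrier?

Unless something else is named, an energy here is an electronic energy at ωB97M-V/def2-TZVP on geometries from B3LYP-D3(BJ)/def2-SVP in the gas phase and a barrier is counted from the minimum at the reactant end of the path. Beginning with the member drawn above and one of the phenyl members, the barrier in electronic energy above the minimum at the reactant end of the path at ωB97M-V/def2-TZVP//B3LYP-D3(BJ)/def2-SVP in the gas phase for the ethyl member, 14.0 kcal/mol, is higher than that for the 4-fluorophenyl member, 11.9 kcal/mol. For the other two phenyl members, the barrier in electronic energy above the minimum at the reactant end of the path at ωB97M-V/def2-TZVP//B3LYP-D3(BJ)/def2-SVP in the gas phase for the 4-nitrophenyl member, 13.3 kcal/mol, and that for the 4-methoxyphenyl member, 12.4 kcal/mol, are about the same. Within the pair of isopropyl and cyclopropyl groups, the barrier in electronic energy above the minimum at the reactant end of the path at ωB97M-V/def2-TZVP//B3LYP-D3(BJ)/def2-SVP in the gas phase for the isopropyl member, 13.7 kcal/mol, is higher than that for the cyclopropyl member, 12.5 kcal/mol. For the two non-aromatic groups that carry fluorine or oxygen, the barrier in electronic energy above the minimum at the reactant end of the path at ωB97M-V/def2-TZVP//B3LYP-D3(BJ)/def2-SVP in the gas phase for the trifluoromethyl member, 13.9 kcal/mol, and that for the methoxymethyl member, 13.2 kcal/mol, are about the same. The propyl group, the chain of the ethyl group extended by one carbon, remains, and the calculation assigns it a barrier for the propyl member of 14.5 kcal/mol in electronic energy above the minimum at the reactant end of the path at ωB97M-V/def2-TZVP//B3LYP-D3(BJ)/def2-SVP in the gas phase. The nine values cover a range of 2.6 kcal/mol between the lowest and the highest value of the barrier in electronic energy above the minimum at the reactant end of the path at ωB97M-V/def2-TZVP//B3LYP-D3(BJ)/def2-SVP in the gas phase in the series.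

The next quantity to examine is the geometry of the transition state. By bond order is meant the Wiberg bond order in the IAO basis, by charge the IAO charge, at B3LYP-D3(BJ)/def2-SVP. How far has the ring closure come at that point? The transition state is early in all nine members. The length of the new bond gives each member a value to set beside its barrier. The three open-chain groups give C6-C3 at 2.40 Å at the transition state of the ethyl member, C6-C3 at 2.40 Å at the transition state of the propyl member and C6-C3 at 2.40 Å at the transition state of the isopropyl member. The three phenyl groups give C6-C3 at 2.41 Å at the transition state of the 4-fluorophenyl member, C6-C3 at 2.41 Å at the transition state of the 4-nitrophenyl member and C6-C3 at 2.40 Å at the transition state of the 4-methoxyphenyl member. The remaining three groups give C6-C3 at 2.42 Å at the transition state of the cyclopropyl member, C6-C3 at 2.43 Å at the transition state of the trifluoromethyl member and C6-C3 at 2.39 Å at the transition state of the methoxymethyl member.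

Charge is the other quantity to ask about. C6 bears the varied group. What charge does it carry in each reactant? In rising order of the charge on C6 at the reactant end of the path: the trifluoromethyl member, -0.12 e; the methoxymethyl member, -0.06 e; the 4-methoxyphenyl member, -0.03 e, and the isopropyl member, -0.03 e, and the cyclopropyl member, -0.02 e, and the ethyl member, -0.02 e, and the propyl member, -0.02 e, about the same; the 4-fluorophenyl member, 0.04 e, and the 4-nitrophenyl member, 0.05 e, about the same. Across the series the barrier in electronic energy above the minimum at the reactant end of the path at ωB97M-V/def2-TZVP//B3LYP-D3(BJ)/def2-SVP in the gas phase shows no usable straight-line relation with the charge on C6 at the reactant end of the path. The other atom of the new bond is C3, which bears the same methyl group in all nine members. What charge does it carry once the system has reached the transition state? In rising order of the charge on C3 at the transition state: the 4-methoxyphenyl member, -0.19 e, and the cyclopropyl member, -0.19 e, and the ethyl member, -0.19 e, and the isopropyl member, -0.19 e, and the propyl member, -0.19 e, and the 4-fluorophenyl member, -0.18 e, and the methoxymethyl member, -0.18 e, and the 4-nitrophenyl member, -0.17 e, about the same; the trifluoromethyl member, -0.14 e.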